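The question: describe how the step `C[CH:4]=[N+:9]=[N-:5].CC(C)(C)O[C:6](C)=[CH2:3]>>CC(C)(C)O[C@@:6]1(C)[C@H:4](C)[N:9]=[N:5][CH2:3]1` runs along its path, and state how high its barrier is.

The reacting atoms form a ring of five atoms: C4, N9, N5, C3 and C6. In the diazo compound `C[CH:4]=[N+:9]=[N-:5]`, C4 carries a methyl group and one hydrogen and is doubly bonded to N9; N9 bears the formal positive charge and is doubly bonded to N5, which bears the formal negative charge and stands at the end of the chain. In the alkene `CC(C)(C)O[C:6](C)=[CH2:3]`, C6 carries a methyl group and the oxygen of the tert-butoxy group and is doubly bonded to C3, a methylene end. Read across the arrow, the drawing asks for two new bonds: C4-C6 forms and N5-C3 forms. C4 goes to the carbon that bears the oxygen, N5 to the methylene end. C4-N9 drops to a single bond and C6-C3 drops to a single bond. The product `CC(C)(C)O[C@@:6]1(C)[C@H:4](C)[N:9]=[N:5][CH2:3]1` has a five-membered ring. C6 keeps its methyl group and its oxygen, and C4 keeps its methyl group and its hydrogen.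

The step drawn here, read from left to right, is a 1,3-dipolar cycloaddition of a diazo compound to an alkene.

Two conventions come in here. Energies are given in electronic energy at B3LYP-D3(BJ)/def2-SVP in the gas phase and a barrier is counted from the complex of the two partners, unless something else is named. Further, by bond order is meant the Wiberg bond order in the IAO basis, by charge the IAO charge.

The pairs of atoms to watch along the path are C4 with C6 and N5 with C3, the ends of the two new bonds. In the calculation, the point at 4% of the stretch of the path in which the bonds change has an electronic energy at B3LYP-D3(BJ)/def2-SVP in the gas phase of 11.3 kcal/mol above the complex of the two partners, with 2.65 Å for C4-C6 (bond order 0.06), 2.58 Å for N5-C3 (0.06).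

Where does the transition state lie? The transition state lies at 42% of the stretch of the path in which the bonds change.

What do C4-C6 and N5-C3 look like at that point? The point at 42% of the stretch of the path in which the bonds change has an electronic energy at B3LYP-D3(BJ)/def2-SVP in the gas phase of 21.5 kcal/mol above the complex of the two partners, with 2.24 Å for C4-C6 (bond order 0.35), 2.23 Å for N5-C3 (0.34).

How high is the barrier? The calculation gives a 21.5 kcal/mol barrier above the complex of the two partners, in electronic energy at B3LYP-D3(BJ)/def2-SVP in the gas phase. Beside it stands a 23.2 kcal/mol barrier above the complex of the two partners, in electronic energy at ωB97M-V/def2-TZVP//B3LYP-D3(BJ)/def2-SVP in the gas phase.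

Is this transition state early or late? Early or late is judged here by the bond orders: on average the two forming bonds have come 36% of their way at the transition state (early under 40%, late over 60%), which makes it early; the place on the way, in per cent of the stretch, is a second measure.

The path runs in one stage.

Now C4-C6 and N5-C3 once more, at a point beyond the transition state: the point at 76% of the stretch of the path in which the bonds change has an electronic energy at B3LYP-D3(BJ)/def2-SVP in the gas phase of 5.6 kcal/mol above the complex of the two partners, with 1.86 Å for C4-C6 (bond order 0.78), 1.89 Å for N5-C3 (0.75).

The path goes on beyond the point at 76% of that stretch: the energy there is still 28.9 kcal/mol above the minimum at the product end of the path. The step has a reaction energy of -23.3 kcal/mol between the minima at the two ends of the path, in electronic energy at B3LYP-D3(BJ)/def2-SVP in the gas phase. This step's reaction energy is better taken from ωB97M-V/def2-TZVP, which on the same geometries gives -31.9 kcal/mol.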